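We begin with a benzene ring fused to a lactam ring, and a single bond running from that benzene to another benzene ring. This is compound P, `[CH3:1][c:4]1[c:7](-[c:8]2[cH:6]c(/C(C)=C/C(O)=O)cc[c:2]2OC(F)(F)F)[cH:3]c2c(OC(C(N2CC)=O)(C)C)c1`. The lactam ring holds an ethyl group on its nitrogen, a carbonyl, a ring oxygen and a carbon with paired methyl groups, while the far ring carries a trifluoromethyl group on oxygen and an unsaturated acid chain. Next to the axis of compound P, C3 bears a hydrogen, C4 bears a methyl group, C6 bears a hydrogen and C2 bears an ether oxygen.

Compound Q, `[c:9]1(-[c:14]2[cH:12]ccc[c:13]2[O:15]COC)[n:10](c(c2cc(ccc2[c:11]1Br)C)=O)[CH3:16]`, links a benzene ring to the pyridone ring of an isoquinolone through C14-C9. The benzene holds a methoxymethyl group on O15, and the fused carbocycle of the isoquinolone holds a methyl group. Around C14-C9 of compound Q, C13 bears an ether oxygen, C12 bears a hydrogen, C11 bears a bromine and N10 bears a methyl group.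

Compound R, `c1[c:24]([c:19]([cH:22]c(F)c1)-[c:17]1[n:18](nn[cH:21]1)[CH3:20])Oc1cc(F)c(cc1Cl)S(=O)(=O)Nc1cscn1`, links a triazole ring to a benzene ring through C17-C19. That benzene carries a fluorine beside C22, and its ether oxygen leads to a chlorinated, fluorinated benzene ring holding a sulfonamide whose nitrogen sits on a thiazole ring. Around C17-C19 of compound R, N18 bears a methyl group, C21 bears a hydrogen, C24 bears an ether oxygen and C22 bears a hydrogen.

In each the step is a rotation around the bond between two aromatic rings, through the plane. How do the barriers rank across this set? The origin of both geometries and energies is OrbMol v2 (a neural network potential). We now walk each molecule through the turn and watch which atoms meet.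

We start on the board with the benzene pair. Going through the plane brings C4 of compound P past C6 and C3 past C2. The twist of one ring against the other of compound P goes from about 60° in the form it leaves to 2° in the transition structure and to about 65° in the form it reaches. At the saddle point, where C4 of compound P meets C6, H1···H6 is down to 1.88 Å.

Next we swing the isoquinolone past its benzene partner. In the flat form of compound Q C13 lines up with N10, and C12 with C11. At the transition state the twist about C14-C9 of compound Q comes to 10°; it is about 80° in the form it leaves and about 80° in the form it reaches. At the transition state, where C13 of compound Q meets N10, O15···H16 is down to 2.32 Å.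

Last we bring the triazole round against its benzene ring. In the flat form of compound R N18 lines up with C22, and C21 with C24. At the transition state the twist of one ring against the other of compound R comes to 0°; it is about 45° in the form it leaves and about 55° in the form it reaches. Where N18 of compound R passes C22, H20···H22 closes to 2.10 Å at the saddle.

The potential approximates ωB97M-V in def2-TZVPD. With the geometries drawn, we turn to the energy column. Gas-phase electronic energy is meant, counted from the first minimum.

The board gives a climb of 3.2 kcal/mol to the saddle point for compound R and a 13.0 kcal/mol barrier for compound P. It also gives a 32.9 kcal/mol barrier for compound Q. One starting conformer of each molecule was followed. We check the far side of each turn. The end minus the start of compound P comes to 0.3 kcal/mol, and the two count as level. The end minus the start of compound Q comes to 0.3 kcal/mol, and the two count as level. The end of compound R lies at 0.0 kcal/mol against the start, which counts as level. Each molecule has a single computed saddle point here, and more may exist. We now line up the barriers. The barriers rise in the order compound R, compound P, compound Q. We add a note under that ordering. These are different molecules, so a gap in barrier need not come from the axis alone.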